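How high is the barrier of this step, and which of its many numbers do I quote?

Let us begin with what is drawn: `CC(=O)N[c:4]1o[cH:6][cH:1][cH:9]1.COC(=O)OC[CH:8]=[O:3]>>COC(=O)OC[C@@H:8]1[C@@H:6]2O[C@@:4](NC(C)=O)([CH:9]=[CH:1]2)[O:3]1`. On the furan, C4 carries the acetamido nitrogen and stands next to the ring oxygen, and C6 is the ring carbon on the other side of that oxygen. On the aldehyde, C8 is double-bonded to O3 and carries a methylene that holds the methyl carbonate group. Two bonds form, C6-C8 and C4-O3. C1-C9 rises to a double bond, while C6-C1, C9-C4 and C8-O3 each drop to a single bond. The transition state is exo, with a ring of six reacting atoms.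

As drawn, from left to right, this step is a hetero-Diels-Alder reaction of a diene with a heterodienophile.

The forecaster reasoned that an aldehyde would be a weak partner even for a furan with this nitrogen on it. It thought that the donor nitrogen and the inductive pull at C8 would keep the barrier below that of an unactivated pair. The forecaster argued that the furan would pay for its lost ring stabilisation and that a carbonyl pi bond would be strong. It concluded that trading two pi bonds for two sigma bonds would still leave the reaction energy negative.

To have one convention for what comes, note that unless something else is named, an energy here is an electronic energy at ωB97M-V/def2-TZVP on geometries from B3LYP-D3(BJ)/def2-SVP in the gas phase and a barrier is counted from the separated molecules. The calculation gives a barrier of 14.6 kcal/mol at ωB97M-V/def2-TZVP//B3LYP-D3(BJ)/def2-SVP in the gas phase, in electronic energy, above the separated molecules. On the height of this climb, the blind forecast of 24.0 kcal/mol for the barrier in electronic energy above the separated molecules at ωB97M-V/def2-TZVP//B3LYP-D3(BJ)/def2-SVP in the gas phase was 9.4 kcal/mol too high.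

That is the bare electronic number, and other kinds of energy stand beside it. Zero-point energy is the vibrational energy that a molecule keeps even in its lowest state. Taking that term in brings a barrier of 17.0 kcal/mol at ωB97M-V/def2-TZVP//B3LYP-D3(BJ)/def2-SVP in the gas phase, in electronic energy with zero-point energy, above the separated molecules. One kind further stands a barrier of 15.6 kcal/mol at ωB97M-V/def2-TZVP//B3LYP-D3(BJ)/def2-SVP in the gas phase, in enthalpy, above the separated molecules. Then comes a barrier of 33.0 kcal/mol at ωB97M-V/def2-TZVP//B3LYP-D3(BJ)/def2-SVP in the gas phase, in free energy (harmonic, 1 atm), above the separated molecules. For the treatment of low modes, the same saddle point shows a barrier of 32.9 kcal/mol at ωB97M-V/def2-TZVP//B3LYP-D3(BJ)/def2-SVP in the gas phase, in free energy (low modes after Grimme, 1 atm), above the separated molecules. The choice of standard state places a barrier of 31.1 kcal/mol at ωB97M-V/def2-TZVP//B3LYP-D3(BJ)/def2-SVP in the gas phase, in free energy (harmonic, 1 M), above the separated molecules beside a barrier of 31.0 kcal/mol at ωB97M-V/def2-TZVP//B3LYP-D3(BJ)/def2-SVP in the gas phase, in free energy (low modes after Grimme, 1 M), above the separated molecules.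

Every barrier so far starts at the separated molecules. The two partners also form a complex at the reactant end of the path, and that minimum is a starting point of its own. Seen from that complex, the climb comes out as a barrier of 23.5 kcal/mol at ωB97M-V/def2-TZVP//B3LYP-D3(BJ)/def2-SVP in the gas phase, in electronic energy, above the complex of the two partners. The same complex also serves as the zero of a barrier of 28.3 kcal/mol at ωB97M-V/def2-TZVP//B3LYP-D3(BJ)/def2-SVP in the gas phase, in free energy (harmonic, 1 atm), above the complex of the two partners.

Now to where the step leads. The path shows a 6.7 kcal/mol reaction energy at ωB97M-V/def2-TZVP//B3LYP-D3(BJ)/def2-SVP in the gas phase, in electronic energy, between the minima at the two ends of the path. The two sides show a -5.3 kcal/mol reaction energy at ωB97M-V/def2-TZVP//B3LYP-D3(BJ)/def2-SVP in the gas phase, in electronic energy, between the separate, relaxed molecules of the two sides. The blind forecast of -7.0 kcal/mol for the reaction energy in electronic energy between the separate, relaxed molecules of the two sides at ωB97M-V/def2-TZVP//B3LYP-D3(BJ)/def2-SVP in the gas phase was 1.7 kcal/mol too low, which counts as a hit.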